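Which bonds have to be made and broken in `O=c1o[cH:6][cH:7][cH:1][cH:8]1.CN(C)C(=O)[C:3](C)=[CH2:2]>>CN(C)C(=O)[C@:3]1(C)[C@H:6]2OC(=O)[C@H:8]([CH:1]=[CH:7]2)[CH2:2]1`?

The step drawn here, read from left to right, is a Diels-Alder reaction of a 2-pyrone with an alkene.

Two bonds form, C8-C2 and C6-C3, and each joins a ring carbon of the pyrone to a carbon of the alkene. No pair of bonded atoms parts completely, and the remaining changes are between single and double bonds. C2-C3 drops to a single bond. In the ring, C7-C6 drops to a single bond, C8-C1 drops to a single bond, and C1-C7 rises to a double bond.

What are the two molecules on the left? One is a six-membered unsaturated lactone, whose ring holds one oxygen, one carbonyl carbon and four carbons that each carry a hydrogen. The other is an alkene with a methyl group and a dimethylamide group on one of its carbons.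

What stands at the four reacting atoms? C6 bears a hydrogen and the ring oxygen. C8 bears a hydrogen and the lactone's carbonyl carbon. C2 is a methylene end with two hydrogens. C3 has no hydrogen and bears the methyl and dimethylamide groups.

What stands on the right? The product is a single molecule, a bridged bicyclic lactone. C6 and C8 are its bridgeheads, and three bridges of two atoms each connect them: C7 and C1, C3 and C2, and the ring oxygen and carbonyl carbon. C3 is a quaternary carbon, and C3, C6 and C8 are stereocentres with the configurations as drawn.

Both reaction energies are differences between the separate, relaxed molecules of the two sides, product side less reactant side; the geometries, the harmonic frequencies and the energies all come from one level, B3LYP-D3(BJ)/def2-SVP in the gas phase; the class is one in which two molecules become one. The correction of this step is +4.7 kcal/mol: its reaction energy is -24.2 kcal/mol in electronic energy and -19.5 kcal/mol with zero-point energy. Every vibration keeps some energy even at absolute zero, its zero-point energy; where two molecules join, part of their translation and rotation turns into new vibrations, which add to the product side's zero-point energy. Class aside, over 22,029 computed steps in which two molecules become one, none larger than 28 non-hydrogen atoms, the middle one of the corrections is +4.5 kcal/mol; four in five stay between +3.4 kcal/mol and +5.6 kcal/mol; for a similar step of a class not counted here: add 4.5 kcal/mol to its electronic reaction energy; margin 1.1 kcal/mol. That count is mostly of cycloadditions, though, and a whole class of any kind can lie outside its margin. Counting this class alone, 317 steps give a median correction of +4.5 kcal/mol, four in five between +4.1 kcal/mol and +4.9 kcal/mol; this step lies inside that range. To estimate the reaction energy with zero-point energy of a further step of this class, add 4.5 kcal/mol to its electronic reaction energy and allow 0.4 kcal/mol, that range's farthest reach from its median; neither margin says how accurate a reaction energy is at this level: each measures the spread of the correction. Here the rule by the count of molecules yields -19.7 kcal/mol and the calculation -19.5 kcal/mol: a gap of 0.2 kcal/mol, inside that rule's margin of 1.1 kcal/mol. Worked with the class's median, -24.2 kcal/mol plus 4.5 kcal/mol comes to -19.7 kcal/mol, 0.2 kcal/mol from the computed -19.5 kcal/mol, inside the class's margin of 0.4 kcal/mol; here the two rules come equally near.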